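I look at the reacting atoms as drawn. The ring is `CC[c:2]1o[cH:3][cH:8][cH:6]1`. Its oxygen has two neighbours, C2 and C3. C2 carries the ethyl group. C3 carries a hydrogen. Next to them stand C6 and C8, each with a hydrogen, and C8 is joined to C6. The partner is `COC(=O)C[CH:5]=[O:1]`. C5 is the aldehyde carbon, double-bonded to O1. C5 also carries a hydrogen and a methylene, and that methylene leads to the ester group.

The ring brings two ends, C2 and C3. The partner brings two ends, C5 and O1. That gives two ways to join them, and I write both down. The meta pairing, in its endo form: `CC[c:2]1o[cH:3][cH:8][cH:6]1.COC(=O)C[CH:5]=[O:1]>>CC[C@@:2]12O[C@@H:3]([CH:8]=[CH:6]1)[C@@H:5](CC(=O)OC)[O:1]2`. Here C3-C5 forms and C2-O1 forms. The ortho pairing, in its exo form: `CC[c:2]1o[cH:3][cH:8][cH:6]1.COC(=O)C[CH:5]=[O:1]>>CC[C@@:2]12O[C@@H:3]([CH:8]=[CH:6]1)[O:1][C@@H:5]2CC(=O)OC`. Here C2-C5 forms and C3-O1 forms. Each pairing goes by two names, endo and exo. The bonds stay the same between those two. The drawn products differ in their stereocentres, as with `CC[C@:2]12[CH:6]=[CH:8][C@H:3](O1)[C@@H:5](CC(=O)OC)[O:1]2` for endo meta and `CC[C@@:2]12[CH:6]=[CH:8][C@@H:3](O1)[C@@H:5](CC(=O)OC)[O:1]2` for exo meta. Either way, C2, C6, C8, C3, C5 and O1 make the ring of six atoms at the transition state. C5-O1 drops to a single bond. C3-C8 and C6-C2 drop to single bonds, and C8-C6 rises to a double bond. That makes four paths: endo meta, exo ortho, exo meta and endo ortho.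

What can be said about their barriers before any number? The forecaster reasoned from the structures alone. The forecaster reasoned that the ethyl group on C2 would act as a donor. It reasoned that this would put the largest occupied-orbital amplitude on C3. It thought that C5 should then bond to C3 with O1 closing onto C2. The forecaster argued that the ortho pairing would put C5 and its side chain next to the ethyl group and should have the higher barrier. It judged that exo should lie below endo within each pairing, because the side chain on C5 would offer small orbital gain and press against the ring. The forecaster expected that the barriers would rise from exo meta through endo meta and exo ortho to endo ortho.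

Energies are given in electronic energy at ωB97M-V/def2-TZVP//B3LYP-D3(BJ)/def2-SVP in the gas phase and a barrier is counted from the separated molecules, unless something else is named. For the four barriers, the blind forecast that the barriers would rise in the order the exo meta path, the endo meta path, the exo ortho path and the endo ortho path does not hold: in rising order of the barrier in electronic energy above the separated molecules at ωB97M-V/def2-TZVP//B3LYP-D3(BJ)/def2-SVP in the gas phase: the endo meta path, 19.3 kcal/mol, and the exo meta path, 19.6 kcal/mol, about the same; the endo ortho path, 21.1 kcal/mol; the exo ortho path, 24.4 kcal/mol.

Now I walk to each transition state. Charges are IAO charges and bond orders are Wiberg bond orders in the IAO basis, at B3LYP-D3(BJ)/def2-SVP. The transition state is central in all four paths.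

I start with the forming bonds. On average the two forming bonds stand at 52% of their change in bond order at the transition state of the endo meta path. I note a synchronicity of 0.75 at the transition state of the endo meta path. At the transition state of the endo meta path, C3-C5 is further along than C2-O1.

I move to the next path. On average the two forming bonds stand at 52% of their change in bond order at the transition state of the exo ortho path. Beside that stands a synchronicity of 0.80 at the transition state of the exo ortho path.

Now the third. On average the two forming bonds stand at 51% of their change in bond order at the transition state of the exo meta path. I write down a synchronicity of 0.74 at the transition state of the exo meta path. At the transition state of the exo meta path, C2-O1 is less advanced than C3-C5.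

One path remains. On average the two forming bonds stand at 53% of their change in bond order at the transition state of the endo ortho path. I add a synchronicity of 0.81 at the transition state of the endo ortho path.

Now the two ring ends, C2 and C3, and what each carries. I read C2 with a charge of 0.33 e at the transition state of the endo meta path and C3 with a charge of 0.02 e. Next come C2 with a charge of 0.17 e at the transition state of the exo ortho path and C3 with a charge of 0.18 e. Then I have C2 with a charge of 0.32 e at the transition state of the exo meta path and C3 with a charge of 0.03 e. I also find C2 with a charge of 0.17 e at the transition state of the endo ortho path and C3 with a charge of 0.19 e.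

Back to the two meta paths. The barrier in electronic energy above the separated molecules at ωB97M-V/def2-TZVP//B3LYP-D3(BJ)/def2-SVP in the gas phase of the endo meta path and that of the exo meta path lie 0.3 kcal/mol apart, which counts as about the same. The endo meta path and the exo meta path lie too close to name a winner. I set endo meta beside endo ortho. The barrier in electronic energy above the separated molecules at ωB97M-V/def2-TZVP//B3LYP-D3(BJ)/def2-SVP in the gas phase of the endo meta path lies 1.8 kcal/mol below that of the endo ortho path. The whole series spans a range of 5.1 kcal/mol between the lowest and the highest value of the barrier in electronic energy above the separated molecules at ωB97M-V/def2-TZVP//B3LYP-D3(BJ)/def2-SVP in the gas phase in the series.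

Now the products. I start with a reaction energy on the endo meta path of -3.2 kcal/mol in electronic energy between the separate, relaxed molecules of the two sides at ωB97M-V/def2-TZVP//B3LYP-D3(BJ)/def2-SVP in the gas phase. Next comes a reaction energy on the exo ortho path of -0.3 kcal/mol in electronic energy between the separate, relaxed molecules of the two sides at ωB97M-V/def2-TZVP//B3LYP-D3(BJ)/def2-SVP in the gas phase. Then I have a reaction energy on the exo meta path of -4.2 kcal/mol in electronic energy between the separate, relaxed molecules of the two sides at ωB97M-V/def2-TZVP//B3LYP-D3(BJ)/def2-SVP in the gas phase. I close the list with a reaction energy on the endo ortho path of -1.3 kcal/mol in electronic energy between the separate, relaxed molecules of the two sides at ωB97M-V/def2-TZVP//B3LYP-D3(BJ)/def2-SVP in the gas phase.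

Does the reaction energy go along with the barrier here?

Among the four paths, in every pair that differs in both, the lower barrier in electronic energy above the separated molecules at ωB97M-V/def2-TZVP//B3LYP-D3(BJ)/def2-SVP in the gas phase goes with the lower reaction energy between the separate, relaxed molecules of the two sides; in one further pair the barrier differs though the reaction energy does not.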